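Start with the four-membered ring on the left of this reaction: `O=[C:5]1[CH:1]=[CH:6][C@:2]1(F)C1OCCO1>>O=[C:5]=[CH:1]/[CH:6]=[C:2](\F)C1OCCO1`. You can read its four ring atoms straight off the drawing. C5 carries the carbonyl oxygen. Next to it sits C1, which carries one hydrogen, and C1 shares the ring double bond with C6, which also carries one hydrogen. C2 closes the ring between C6 and C5, and it is the carbon with the substituents: a fluorine and a dioxolane ring, attached through the dioxolane carbon that lies between its two oxygens. Both groups stand one atom away from the carbonyl carbon C5.

As drawn, from left to right, this step is an electrocyclic ring opening of a cyclobutenone to a vinylketene.

Which bonds must change to get from left to right? Compare the two sides atom by atom. C5-C2 breaks, and the four-membered ring is lost with it. C5-C1 rises to a double bond, which gives the ketene unit with its oxygen on C5. C6-C2 rises to a double bond. C1-C6 drops to a single bond. C2 keeps its fluorine and its dioxolane ring.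

How hard should this be? From the structures alone, the forecaster reasoned that the breaking bond and the reorganising pi system would be coupled through a conrotatory twisting at C2. It inferred from the drawn product that the fluorine would have to turn inward and the dioxolanyl group outward. The forecaster thought that a fluorine would prefer the outward turn, for the donation of its lone pairs into the breaking bond. It reasoned that an inward fluorine would lose that help and would repel the forming ketene fragment. The forecaster concluded that this would raise the barrier. It judged that the step would demand significant twisting and a C5-C2 bond close to broken by the time conjugation could set in, and it concluded that the transition state would be central. The forecaster assumed a single concerted event with no intermediate, and it expected a path that would run in one stage.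

What do you look at on the way? The bond to watch is C5-C2. For the numbers from here on, the level is B3LYP-D3(BJ)/def2-SVP in the gas phase and the energies are given in electronic energy, unless something else is named; a barrier is counted from the minimum at the reactant end of the path. Bond orders are Wiberg bond orders in the IAO basis.

Now the ring itself, with C5-C2 in view. 1% into the stretch of the path in which the bonds change, the electronic energy at B3LYP-D3(BJ)/def2-SVP in the gas phase stands at 10.9 kcal/mol above the minimum at the reactant end of the path; C5-C2 is 1.68 Å long (bond order 0.83).

Where does the top of the climb lie? The transition state lies at 60% of the stretch of the path in which the bonds change. Take the breaking bond by the same measure: C5-C2 reaches half of its change at 54% of that stretch. Concerning its place on the path, the blind forecast that the transition state would be central holds: judged by how far the bond changes have come, the transition state is central.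

How high is that saddle point? The climb comes out as a barrier in electronic energy above the minimum at the reactant end of the path at B3LYP-D3(BJ)/def2-SVP in the gas phase that comes to 32.9 kcal/mol. Beside it stands a barrier in electronic energy above the minimum at the reactant end of the path at ωB97M-V/def2-TZVP//B3LYP-D3(BJ)/def2-SVP in the gas phase that comes to 36.1 kcal/mol. The blind forecast of 34.0 kcal/mol for the barrier in electronic energy above the minimum at the reactant end of the path at B3LYP-D3(BJ)/def2-SVP in the gas phase came out 1.1 kcal/mol too high, which counts as a hit. As for the shape of the path, the blind forecast that the path would run in one stage holds: the path runs in one stage.

Now go past the top and look at C5-C2 once more. 75% into the stretch of the path in which the bonds change, the electronic energy at B3LYP-D3(BJ)/def2-SVP in the gas phase stands at 30.1 kcal/mol above the minimum at the reactant end of the path; C5-C2 is 2.24 Å long (bond order 0.24). At 75% of that stretch the path is not yet at its end: the energy there lies 37.9 kcal/mol above the minimum at the product end of the path. The step as a whole has a reaction energy in electronic energy between the minima at the two ends of the path at B3LYP-D3(BJ)/def2-SVP in the gas phase that comes to -7.8 kcal/mol.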